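`c1cc(/[C:7]([CH3:1])=[CH:3]/[CH:8]=[O:5])co1`

A furan ring and a methyl group, whose carbon is C1, sit on C7 in the reaction `c1cc(/[C:7]([CH3:1])=[CH:3]/[CH:8]=[O:5])co1>>c1cc([C:7](=[CH2:1])/[CH:3]=[CH:8]\[OH:5])co1`, and the neighbouring carbon C3 carries the formyl group, made up of C8 and O5. As drawn, from left to right, this step is a [1,5] sigmatropic shift of hydrogen from a methyl group, cis to the carbonyl group, to the oxygen of an enone or enal, giving a dienol. The reactant `[CH3:1]/[C:7](=[CH:3]\[CH:8]=[O:5])c1ccoc1` is an enal in which the chain C1, C7, C3, C8, O5 holds the double bonds C7-C3 and C8-O5. Across C7-C3 the drawing places C1 cis to C8 and the furan ring trans to C8. Each of C3 and C8 bears one hydrogen, and C1 bears three, among them H1. The product `[CH2:1]=[C:7](/[CH:3]=[CH:8]\[OH:5])c1ccoc1` is a dienol along the same chain. There O5 ends the chain as a hydroxyl group, and C1 is a methylene end with two hydrogens. The new bond is H1-O5, and the bond that is gone is H1-C1. C1-C7 rises to a double bond and C3-C8 rises to a double bond, while C7-C3 drops to a single bond and C8-O5 drops to a single bond. Across C3-C8 the product is drawn with C7 cis to O5. The two reaction energies told here are taken between the reactant and the product, each at its lowest located minimum, as the product side's energy less the reactant side's; the geometries, the harmonic frequencies and the energies all come from one level, B3LYP-D3(BJ)/def2-SVP in the gas phase; the class is one in which one molecule becomes another. This step has an electronic reaction energy of 11.1 kcal/mol; with zero-point energy it stands at 11.7 kcal/mol: a correction of +0.6 kcal/mol. The correction is a change in zero-point energy, the energy that every vibration keeps even at absolute zero: as many molecules leave as entered, and what changes is how stiff the vibrations are. Whatever the class, over 14,077 computed steps in which one molecule becomes another, the largest with 26 non-hydrogen atoms, the corrections have their median at 0.0 kcal/mol; -0.9 kcal/mol to +1.8 kcal/mol holds four in five; for a step whose class is not counted, that gives: the electronic reaction energy as it stands, margin 1.8 kcal/mol. Set apart as this class, 153 counted steps show a median correction of +0.8 kcal/mol, with +0.5 kcal/mol to +1.0 kcal/mol for four in five; the step told here stands inside that range. For a further step of the class: add 0.8 kcal/mol to its electronic reaction energy to obtain the one with zero-point energy; margin 0.3 kcal/mol, that range's farthest reach from its median; the margins told here describe the correction's spread, not the reaction energy's accuracy. Here the rule by the count of molecules leaves 11.1 kcal/mol as it stands, and the calculation gives 11.7 kcal/mol: a gap of 0.6 kcal/mol, inside that rule's margin of 1.8 kcal/mol. By the class's rule the estimate is 11.1 kcal/mol plus 0.8 kcal/mol, or 11.9 kcal/mol: a gap of 0.2 kcal/mol to the computed 11.7 kcal/mol, inside that rule's margin of 0.3 kcal/mol; here the class's rule comes nearer.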